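At the reactant end of the path no bond has started to change yet, and all a synthetic chemist has in hand is two molecules and a drawing of where they end up. As drawn, the step is `CC(=O)[N-:9]/[N+:3](C)=[N:1]/C.C1CC1[CH:2]=[CH2:5]>>CC(=O)[N:9]1[N:3](C)[N:1](C)[CH2:5][C@@H:2]1C1CC1`. As drawn, from left to right, this step is a 1,3-dipolar cycloaddition of an azimine to an alkene.

Take the azimine, `CC(=O)[N-:9]/[N+:3](C)=[N:1]/C`. Its backbone is a chain of three nitrogens. N9, at one end of the chain, carries the formal negative charge and an acetyl group. N3, in the middle, carries the formal positive charge and a methyl group. N1, at the other end, carries a methyl group and is joined to N3 by a double bond.

Now the alkene, `C1CC1[CH:2]=[CH2:5]`. Its double bond is C5-C2. C5 is a methylene end with two hydrogens and no other group. C2 has one hydrogen and carries the cyclopropyl group, whose ring carbon sits directly next to it.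

The two molecules differ at their ends, and the drawing tells us which end meets which. The methyl-bearing N1 goes to the methylene end, and N1-C5 forms. The acetyl-bearing N9 goes to the carbon with the cyclopropyl group, and N9-C2 forms. In the same step N1-N3 drops to a single bond and C5-C2 drops to a single bond. Two bonds form, and no bond breaks as drawn.

That brings us to the other end of the path, the product `CC(=O)[N:9]1[N:3](C)[N:1](C)[CH2:5][C@@H:2]1C1CC1`. It holds a five-membered ring of three nitrogens in a row and two carbons, and as drawn it carries no formal charges. Walking round that ring, we meet the acetyl group on N9, a methyl group on N3, a methyl group on N1, the methylene carbon C5, and then C2, which still has its hydrogen and its cyclopropyl group. C2 is now a stereocentre, drawn with one definite configuration. The three-membered ring of the cyclopropyl group is intact in the product, just as it was in the alkene.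

Between these two ends stands a single saddle point, and its shape is endo.

Counted from the complex of the two partners, the energies are electronic, at B3LYP-D3(BJ)/def2-SVP in the gas phase; how far a bond has come is measured by the share made of its change in Wiberg bond order from end to end of the path. The step has a barrier of 13.7 kcal/mol and a reaction energy of -28.9 kcal/mol. The saddle point has N1-C5 at 2.04 Å (bond order 0.45) and N9-C2 at 2.16 Å (bond order 0.34). The 45 steps of its class, computed alike, have a median of 39% for how far the two forming bonds have come at the saddle point, and eight of ten lie between 35% and 41%; here it is 40% on the mean: this step lies at the upper edge of that span. Cut in two at their median reaction energy, -26.9 kcal/mol, these steps part so: the more downhill half has its saddle points at a median of 38%, the other half at 40%: in this class the bonds have come less far at the saddle points of the more downhill steps; this step is of the more downhill half. Three classes, computed alike and ordered by their median reaction energies, each with that median and, behind it, the median of how far the bonds have come at its saddle points: 166 steps of the kind a 1,3-dipolar cycloaddition of a nitrile ylide to an alkene: -61.9 kcal/mol, 23%; this step's own class, 45 steps: -26.9 kcal/mol, 39%; 128 steps of the kind a loss of dihydrogen from a five-membered ring (a 1,4-elimination across the ring): +10.1 kcal/mol, 47%. At the more reliable ωB97M-V/def2-TZVP the median reaction energy for the 1,3-dipolar cycloaddition of a nitrile ylide to an alkene would be about -70 kcal/mol in place of -61.9 kcal/mol.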